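`C[Se@:4](=[O:5])[C:9](C)(c1ccccc1)[CH3:3]>>C[Se:4][OH:5].C[C:9](c1ccccc1)=[CH2:3]`

`C[Se@@:4](=[O:5])[C:9](C)(C=O)[CH3:3]>>C[Se:4][OH:5].C[C:9](C=O)=[CH2:3]`

One class holds both reactions shown: taken from left to right as drawn, either one is a selenoxide syn elimination.

The single change between the two structures is the group on C9: a phenyl group in the phenyl member, a formyl group in the formyl member. On the left-hand side of each reaction stands one molecule, a selenoxide in which Se4 carries a methyl group, O5 and C9, and C9 carries the varied group, a second methyl group and the methyl carbon C3, which holds H3. On the right-hand side stand two molecules. One is common to both members: Se4 carries a methyl group and O5, and O5 carries the former H3. The other is an alkene with a double bond C3-C9, and there C9 bears a methyl group and the phenyl group in the phenyl member, the formyl group in the formyl member. In both reactions H3-O5 is a new bond, and C3-C9 rises to a double bond. H3-C3 breaks, and C9-Se4 breaks. Se4-O5 is drawn double on the left-hand side and single on the right-hand side. The varied group sits directly on C9, one of the atoms whose bonds change, on both sides of each reaction.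

Only the level changes; the reaction energies stay electronic and in the gas phase; a reaction energy is, for both members, the difference between the separate, relaxed molecules of the two sides, left-hand side subtracted from right-hand side; the structures of reactants and products were optimised once, at B3LYP-D3(BJ)/def2-SVP, and both levels use them; two reaction energies within 1.0 kcal/mol of each other are too close to call; otherwise the more negative one is named as the lower. The phenyl member has a reaction energy of 3.3 kcal/mol at B3LYP-D3(BJ)/def2-SVP, the formyl member one of 0.2 kcal/mol: the formyl member is lower in reaction energy by 3.1 kcal/mol. Taken at ωB97M-V/def2-TZVP, the reaction energy is 2.6 kcal/mol in the phenyl member's case and -1.2 kcal/mol in the formyl member's; the difference comes to 3.8 kcal/mol, and the lower value belongs to the formyl member. The formyl member's reaction energy less the phenyl member's equals the energy of an exchange on paper, in which the formyl member's reaction runs forwards and the phenyl member's backwards. From B3LYP-D3(BJ)/def2-SVP to ωB97M-V/def2-TZVP, -0.7 kcal/mol is the shift of the phenyl member's reaction energy and -1.4 kcal/mol that of the formyl member's; the difference between the two changes by 0.7 kcal/mol, from -3.1 kcal/mol to -3.8 kcal/mol. For this class the count runs over 60 pairs, which draw on 61 reactions: one reaction energy shifts by 0.5 kcal/mol and a pair's difference by 0.6 kcal/mol (median sizes); in eight pairs out of ten the difference changes by 1.5 kcal/mol at most; ranking is possible at B3LYP-D3(BJ)/def2-SVP for 45 pairs: at ωB97M-V/def2-TZVP the ranking comes out the same in 36, opposite in none, too close to call in 9; that count includes this pair. For a pair of the class that was not counted, the difference at ωB97M-V/def2-TZVP can be put equal to the one at B3LYP-D3(BJ)/def2-SVP, a rule that is off by 1.5 kcal/mol or less eight times out of ten; of the 45 ranked pairs the ranking survives in 36; here the difference is no steadier than a single reaction energy, whose median shift is 0.5 kcal/mol against 0.6 kcal/mol; what is measured is the change of level, not the error of either level. The rule, applied to this pair, misses by 0.7 kcal/mol, within the 1.5 kcal/mol allowed; the formyl member stays the lower member, at B3LYP-D3(BJ)/def2-SVP and at ωB97M-V/def2-TZVP.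

How often such an estimate holds was counted on some computed cases of the class; for further cases it may hold less often.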